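`COC[CH2:2][S:6][S@:5](C)=[O:8]`

H2-O8 has to form, H2-C2 has to break and S6-S5 has to break, as drawn here: `COC[CH2:2][S:6][S@:5](C)=[O:8]>>COC[CH:2]=[S:6].C[S:5][OH:8]`. As drawn, from left to right, this step is a syn elimination of a thiosulfinate over five centres, giving a thiocarbonyl compound and a sulfenic acid. In the reactant, a thiosulfinate, S6 links C2 to S5. C2 carries H2, a second hydrogen and a methoxymethyl group. S5 is a stereocentre as drawn and holds a methyl group and O8 besides S6. H2 passes from C2 to O8, and the molecule comes apart in two. C2-S6 rises to a double bond, and S5-O8 drops to a single bond. The thiocarbonyl carbon of the first product is C2, and the sulfenic acid has S5 bonded to its methyl group and to O8. At the saddle point C2, S6, S5, O8 and H2 form a ring of five atoms. No structure was relaxed in a solvent model: each such model acts on the gas-phase geometries as they are; barriers are told in electronic energy, at B3LYP-D3(BJ)/def2-SVP; a barrier is counted from the reactant at its lowest located minimum. In the gas phase this step's barrier is 19.8 kcal/mol; in a conductor-like polarizable continuum model of acetonitrile it is 19.9 kcal/mol, and the shift is +0.1 kcal/mol. Taking the 89 counted steps of the class together, the barrier shifts by a median of +0.9 kcal/mol, in eight of ten steps by +0.1 kcal/mol to +1.5 kcal/mol; this step is one of the counted; it lies at the lower edge of that span. If a further step of this class is in question, add 0.9 kcal/mol to its barrier in the gas phase to estimate the one in the conductor-like model of acetonitrile, the margin being 0.8 kcal/mol, the farthest that the span runs from its median; that margin is on the change of medium alone; more than half of the median shift is margin here (0.8 kcal/mol of 0.9 kcal/mol): the direction carries to a further step, the size much less so. Taking this step as the case, 19.8 kcal/mol plus 0.9 kcal/mol is 20.7 kcal/mol; computed in the conductor-like model of acetonitrile, the barrier is 19.9 kcal/mol, so that 0.8 kcal/mol lies between the two, inside the margin; without the 0.9 kcal/mol of the rule the gap is 0.1 kcal/mol, the smaller of the two: here the 0.9 kcal/mol takes the estimate further off. Oxidised sulfur needs a larger basis than def2-SVP. This step's gas-phase barrier is better taken from ωB97M-V/def2-TZVP, which on the same geometries gives 29.1 kcal/mol.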